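The groups on and next to the reacting atoms can be read from the step as drawn: `Cl[C:1]1=[CH:5]C[CH:2]=[CH:9]1.C[C:8](c1ncco1)=[S:4]>>C[C@:8]1(c2ncco2)[C@H:5]2C[C@H:2]([CH:9]=[C:1]2Cl)[S:4]1`. As drawn, from left to right, this step is a hetero-Diels-Alder reaction of a diene with a thiocarbonyl compound. On the left stands a cyclopentadiene ring with chlorine on C1, an inner carbon of the diene and the direct neighbour of the terminus C5. The other terminus, C2, bears hydrogen, as does C9 beside it, and the ring methylene spans C5 and C2. The second molecule has its carbon-sulfur double bond at C8-S4, and C8 bears a methyl group and an oxazole ring, attached through the ring carbon between nitrogen and oxygen. On the right stands a single molecule, `C[C@@:8]1(c2ncco2)[S:4][C@H:2]2[CH:9]=[C:1](Cl)[C@@H:5]1C2`, a bicycle whose six-membered ring runs through C8, C5, C1, C9, C2 and S4, with the methylene as its one-carbon bridge. Two bonds are new there: C5-C8 joins the diene terminus beside the chlorine-bearing carbon to the thiocarbonyl carbon, and C2-S4 joins the other terminus to sulfur. No connection of the two reactants is gone. C8-S4 drops to a single bond, C5-C1 drops to a single bond, and C9-C2 drops to a single bond. C1-C9 rises to a double bond, and the chlorine now sits on an alkene carbon. The configuration is drawn as defined at C8, C5 and C2. In this class two molecules become one; both reaction energies are differences between the separate, relaxed molecules of the two sides, product side less reactant side; a single level serves throughout, B3LYP-D3(BJ)/def2-SVP in the gas phase, for geometries and harmonic frequencies too; each species counts as an ideal gas at 1 atm, 298.15 K; what is called the entropy term is minus the temperature times the change of entropy: plus where entropy is lost, minus where it is gained. This step's reaction energy: -26.3 kcal/mol in electronic energy, -7.6 kcal/mol in free energy; the correction is +18.7 kcal/mol. One molecule is left where two moved and turned freely, their lost motion now vibration: the entropy term alone comes to +15.5 kcal/mol; beside the entropy term stands +3.2 kcal/mol of zero-point energy and thermal enthalpy. Class aside, over 30,148 computed steps in which two molecules become one, none larger than 28 non-hydrogen atoms, the middle one of the corrections is +18.1 kcal/mol; four in five stay between +16.0 kcal/mol and +19.8 kcal/mol; for a step whose class is not counted, that gives the rule by the count of molecules: electronic reaction energy plus 18.1 kcal/mol, margin 2.1 kcal/mol. That count is mostly of cycloadditions, though, and a whole class of any kind can lie outside its margin, often at about 15 kcal/mol. In this one class 160 steps are counted: median correction +17.9 kcal/mol, four fifths of them between +16.9 kcal/mol and +18.9 kcal/mol; the step told here stands inside that range. With the class known, add 17.9 kcal/mol to a further step's electronic reaction energy to get the one in free energy, with a margin of 1.0 kcal/mol, and at least four in five of the counted corrections lie that near the median; both margins are on the correction between the two kinds of energy, neither on the level's own error. For this step the estimate by the count of molecules is -8.2 kcal/mol, the computed value -7.6 kcal/mol: 0.6 kcal/mol away, inside the count's margin of 2.1 kcal/mol. The class's rule on this step: -26.3 kcal/mol plus 17.9 kcal/mol gives -8.4 kcal/mol, which lies 0.8 kcal/mol from the computed -7.6 kcal/mol, inside the class's margin of 1.0 kcal/mol; here the rule by the count of molecules comes nearer.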